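Two bonds have to be made and broken in `O=[N+]([O-])c1ccc([C:6](/[CH:7]=[CH:5]\[CH3:8])=[O:4])cc1>>O=[N+]([O-])c1ccc(/[C:6](=[CH:7]/[CH:5]=[CH2:8])[OH:4])cc1`: H8-O4 forms and H8-C8 breaks. As a chemist I read that as one hydrogen leaving the end carbon C8 and landing on the carbonyl oxygen O4. The atoms in between have to reshuffle as well. Going along the chain, C8-C5 rises to a double bond, C5-C7 drops to a single bond, C7-C6 rises to a double bond and C6-O4 drops to a single bond. The benzene ring and its nitro group look the same on both sides of the arrow, and the ring stays attached to C6.

As drawn, from left to right, this step is a [1,5] sigmatropic shift of hydrogen from a methyl group, cis to the carbonyl group, to the oxygen of an enone or enal, giving a dienol.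

Two practical questions come out of that drawing. How much energy does it take to carry H8 across from C8 to O4? And when somebody quotes me the barrier for this saddle point, how much does that figure depend on the method behind it?

Unless the sentence names something else, read every energy as electronic energy at ωB97M-V/def2-TZVP on geometries from B3LYP-D3(BJ)/def2-SVP in the gas phase and every barrier as measured from the reactant at its lowest located minimum. In the calculation, moving H8 over to O4 takes a barrier of 30.0 kcal/mol in electronic energy above the reactant at its lowest located minimum at ωB97M-V/def2-TZVP//B3LYP-D3(BJ)/def2-SVP in the gas phase.

That is one figure for one saddle point, and other figures exist for the same structure. Keep the geometries fixed and change only the method used for the energy. On the geometries optimised at B3LYP-D3(BJ)/def2-SVP, the saddle point's and those of the minima on both sides, the barrier in electronic energy above the reactant at its lowest located minimum in the gas phase comes to 26.9 kcal/mol at B3LYP-D3(BJ)/def2-SVP, 30.5 kcal/mol at B3LYP-D3(BJ)/6-31G(d), 29.4 kcal/mol at ωB97X-D/def2-SVP and 30.0 kcal/mol at ωB97M-V/def2-TZVP. Next I set two of those methods against the one that produced the geometries. Going from B3LYP-D3(BJ)/def2-SVP to B3LYP-D3(BJ)/6-31G(d)//B3LYP-D3(BJ)/def2-SVP, in electronic energy in the gas phase, raises the barrier, counted from the reactant at its lowest located minimum, by 3.6 kcal/mol. Going from B3LYP-D3(BJ)/def2-SVP to ωB97X-D/def2-SVP//B3LYP-D3(BJ)/def2-SVP, in electronic energy in the gas phase, raises the barrier, counted from the reactant at its lowest located minimum, by 2.5 kcal/mol.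

Last, I want to know what a solvent around the molecule does to the same saddle point. Going from the gas phase to a conductor-like polarizable continuum model of acetonitrile at B3LYP-D3(BJ)/def2-SVP, in electronic energy, moves the barrier, counted from the reactant at its lowest located minimum, by 0.9 kcal/mol: the two values count as about the same. Then comes the second model of that solvent: going from the gas phase to the SMD (solvation model based on density) continuum model of acetonitrile at B3LYP-D3(BJ)/def2-SVP, in electronic energy, moves the barrier, counted from the reactant at its lowest located minimum, by 0.8 kcal/mol: the two values count as about the same. I change the solvent and repeat the pair. Going from the gas phase to a conductor-like polarizable continuum model of toluene at B3LYP-D3(BJ)/def2-SVP, in electronic energy, moves the barrier, counted from the reactant at its lowest located minimum, by 0.5 kcal/mol: the two values count as about the same. The second model gives its own figure: going from the gas phase to the SMD (solvation model based on density) continuum model of toluene at B3LYP-D3(BJ)/def2-SVP, in electronic energy, moves the barrier, counted from the reactant at its lowest located minimum, by 0.5 kcal/mol: the two values count as about the same.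

Where does all this lead, at the dienol `C=C/C=C(\O)c1ccc([N+](=O)[O-])cc1`? The step has a reaction energy of 9.1 kcal/mol in electronic energy between the minima at the two ends of the path at ωB97M-V/def2-TZVP//B3LYP-D3(BJ)/def2-SVP in the gas phase. The path shows a reaction energy of 8.8 kcal/mol in electronic energy between the minima at the two ends of the path at B3LYP-D3(BJ)/def2-SVP in the gas phase.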